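`CCC(=O)[N-:6][N+:7](C)=[CH2:5].C[C:9]#[C:8]CO`

C5-C9 and N6-C8 are the two bonds to make in `CCC(=O)[N-:6][N+:7](C)=[CH2:5].C[C:9]#[C:8]CO>>CCC(=O)[N:6]1[N:7](C)[CH2:5][C:9](C)=[C:8]1CO`. The step drawn here, read from left to right, is a 1,3-dipolar cycloaddition of an azomethine imine to an alkyne. The azomethine imine, `[CH2:5]=[N+:7](C)[N-:6]C(=O)CC`, is a chain of three atoms. C5 is a methylene end, double-bonded to N7. N7 carries the formal positive charge and a methyl group, and a single bond joins it to N6. N6 carries the formal negative charge and a propanoyl group, attached through the carbonyl carbon. The alkyne, `C[C:9]#[C:8]CO`, has its triple bond between C8 and C9, with a methyl group on C9 and a hydroxymethyl group on C8. The methylene end C5 bonds to C9, the carbon with the methyl group, and N6 bonds to C8, the carbon with the hydroxymethyl group. In the same step C5-N7 drops to a single bond, and C9-C8 goes from a triple to a double bond. The product, `CCC(=O)[N:6]1[C:8](CO)=[C:9](C)[CH2:5][N:7]1C`, holds a new five-membered ring made up of N6, N7, C5, C9 and C8, and the formal charges are gone. C5 is now a ring methylene, and C8 bears N6 beside its hydroxymethyl group. In this class two molecules meet at the saddle point; its barriers here are measured from the separated molecules, at B3LYP-D3(BJ)/def2-SVP, gas phase, on that level's own geometries and harmonic frequencies. The zero-point energy is the vibrational energy left at absolute zero; the saddle point's share less the starting point's is added to the electronic barrier. This step has an electronic barrier of 5.4 kcal/mol; with zero-point energy it stands at 7.1 kcal/mol: a correction of +1.7 kcal/mol. In the 65 steps counted for this class the median correction is +1.0 kcal/mol, four in five from +0.7 kcal/mol to +1.2 kcal/mol; this step's correction lies over that range. With 1.0 kcal/mol added, the electronic barrier met the barrier with zero-point energy within 0.3 kcal/mol in at least four of five counted steps; the same serves for a further step of the class. On this step the rule predicts 6.4 kcal/mol, the calculation finds 7.1 kcal/mol, 0.7 kcal/mol away, outside the margin.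

How often such an estimate holds was counted on some computed cases of the class; for further cases it may hold less often.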